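Student: How high is the barrier when `CCC1CC12CC2(C)O` splits off ethane, and what does the saddle point look like?

Tutor: Let me begin with somebody who saw only the drawn structures and no number. The forecaster pictured a hydrogen handed over around a ring of six reacting atoms, with two carbon-carbon bonds expected to give way in the same event. That was its first thought, and the rest of its reasoning was built on it.

Before we go on with that reasoning, look at the structures yourself. The labelled reaction is `C[CH2:8][CH:7]1C[C:1]12C[C:6]2(O)[CH3:5]>>O[C:6](C[C:1]1=[CH:7]C1)=[CH2:5].C[CH3:8]`. In the reactant H5 sits on the methyl carbon C5, which is bonded to C6, the carbon that bears the hydroxyl group. C6 is bonded to the spiro carbon C1, C1 to C7, and C7 carries the ethyl group through C8. In the products, `[CH2:5]=[C:6](O)C[C:1]1=[CH:7]C1` and `C[CH3:8]`, C8-H5 forms, C5-H5 breaks, C6-C1 breaks and C7-C8 breaks. C6-C5 rises to a double bond, and C1-C7 rises to a double bond inside the three-membered ring that remains. The six atoms H5, C5, C6, C1, C7 and C8 make up the ring of reacting atoms.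

Now the forecast. The forecaster reasoned that opening one small ring should help, and that the hydroxyl group on C6 should help the new double bond to C5. Against this, it reasoned that the surviving ring would become a cyclopropene and would cost energy. It thought that a saturated carbon such as C8 would be a poor acceptor for a hydrogen, and that a transfer between two saturated carbons would demand a tight and costly geometry. The forecaster concluded that the products should lie above the reactant, and that the transition state should therefore be late. It expected the hydrogen to be closer to C8 than to C5, with C5-H5 clearly stretched and C8-H5 fairly short. For the barrier it expected a value of the kind it thought usual for thermal cleavages of alkyl groups by this mechanism.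

What does the calculation give? Geometry comes first. The saddle point shows 1.65 Å for C8-H5 and 1.22 Å for C5-H5 and 2.16 Å for C6-C1 and 2.30 Å for C7-C8 at the transition state. On the two bonds to the hydrogen: C8-H5 at the transition state, 1.65 Å, is longer than C5-H5, 1.22 Å.

Lengths alone do not say what share of its change each bond has made, and for that we need bond orders. A word on definitions: bond orders are Wiberg bond orders in the IAO basis and charges are IAO charges, at B3LYP-D3(BJ)/def2-SVP on the data set's geometries. For the hydrogen, the calculation gives a C5-H5 bond order of 0.65 at the transition state and a C8-H5 bond order of 0.27. In shares of the change, C5-H5 has made 33% of its change in bond order, and C8-H5 has made 28% of its change in bond order. For the two carbon-carbon bonds, C6-C1 has made 74% of its change in bond order, and C7-C8 has made 64% of its change in bond order. Setting the carbon skeleton beside the hydrogen: at the transition state, C5-H5 is less advanced than C6-C1, and C7-C8 is further along than C8-H5 at the transition state. Over all four bonds, the four forming and breaking bonds have made 50% of their change in bond order on average at the transition state. The calculation also gives a synchronicity of 0.74 at the transition state.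

Now your question about the height. The convention must be fixed once: energies are given in electronic energy at B3LYP-D3/TZVP in the gas phase, unless something else is named, and a barrier is counted from the reactant as the data set optimised it on its own. The RGD1 data set reports no path followed from this saddle point at a DFT level; it assigned the saddle point to this reaction with a trained classifier; the energies, at B3LYP-D3/TZVP, are the set's own, and the bond orders and charges are ours, at B3LYP-D3(BJ)/def2-SVP on the set's geometries. With that said, the calculation gives a 94.0 kcal/mol barrier in electronic energy at B3LYP-D3/TZVP in the gas phase (above the reactant as the data set optimised it on its own). Between the two sides it gives a 27.5 kcal/mol reaction energy in electronic energy at B3LYP-D3/TZVP in the gas phase (between the molecules of the two sides, each as the data set optimised it on its own). For the back reaction, ethane adding to the cyclopropene, it gives a 66.5 kcal/mol reverse barrier in electronic energy at B3LYP-D3/TZVP in the gas phase (above the separate products, each as the data set optimised it on its own).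

That leaves the comparison, item by item. On the forming bond to the hydrogen: the blind forecast of 1.35 Å for C8-H5 at the transition state was 0.30 Å too short. On the breaking bond to the hydrogen: the forecast of 1.40 Å for C5-H5 was 0.18 Å too long. On the position of the saddle point: the blind forecast that the transition state would be late does not hold: the saddle point is central. On the barrier: the blind forecast of 60.0 kcal/mol for the barrier in electronic energy at B3LYP-D3/TZVP in the gas phase (above the reactant as the data set optimised it on its own) was 34.0 kcal/mol too low.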